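Notes to self on an ester that splits in two. Reading the groups off the drawing for `C[C:4](=O)[O:1][C@@H:5](C)[C@H:8](N)O>>C[CH:5]=[O:1].C[C:4](=O)[C@H:8](N)O`: C4 is the carbonyl carbon of an acetate ester, carrying a methyl group and the carbonyl oxygen, and O1 is the ester oxygen that links C4 to C5. C5 bears a methyl group and a hydrogen, and its neighbour C8 bears a hydrogen, an amino group and a hydroxyl group. This step is classed by the bonds that change in it: a carbon-carbon bond forms, a carbon-carbon bond breaks, a carbon-oxygen bond breaks and a carbon-oxygen single bond becomes a double bond; the other members are steps that start from one molecule, taken from two public data sets and computed anew, that share this pattern. The sorting looks at the changing bonds and at which of them share an atom, at nothing beyond in the molecule; the members hold up to 10 non-hydrogen atoms.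

The reactant is a single open-chain molecule, the acetate of a secondary alcohol, with nitrogen and oxygen both on C8. The reacting atoms make up the chain C4, O1, C5, C8, and C4 and C8 are its two ends. C8-C4 forms, joining those ends. C8-C5 breaks and C4-O1 breaks, and C5-O1 rises to a double bond. At the saddle point these atoms form a ring of four atoms. Two molecules come out of the step. One is acetaldehyde, with C5 as its carbonyl carbon and O1 as its carbonyl oxygen. The other is a ketone whose carbonyl carbon C4 now bears C8, the carbon with the amino and hydroxyl groups.

The two barriers told here count from the minimum at the reactant end of the path; in this class one molecule passes through the saddle point; all at B3LYP-D3(BJ)/def2-SVP in the gas phase, the geometries and harmonic frequencies too. A barrier with zero-point energy is the electronic barrier plus the change in the energy that vibrations retain at absolute zero. For this step the calculation gives 91.5 kcal/mol in electronic energy and 88.2 kcal/mol with zero-point energy: its correction is -3.3 kcal/mol. Among 101 steps of this class the correction runs from -4.4 kcal/mol to -2.2 kcal/mol in four cases of five, with -3.2 kcal/mol as its median; the step told here lies inside that range. An estimate for a further step of the class: its electronic barrier with 3.2 kcal/mol taken off, give or take 1.2 kcal/mol; at least four counted steps in five bear that out. Here: 91.5 kcal/mol less 3.2 kcal/mol leaves 88.3 kcal/mol, against 88.2 kcal/mol computed: 0.1 kcal/mol apart, inside the margin.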